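Which bonds change between which atoms in `N#C[C:4]1=[C:11](C#N)[C@@:6]2(c3ccccn3)[CH:10]=[CH:3][C@@H:9]1[CH2:1][CH2:8]2>>N#C[c:4]1[c:11](C#N)[c:6](-c2ccccn2)[cH:10][cH:3][cH:9]1.[CH2:1]=[CH2:8]`, and how high is the barrier of this step?

A cyano group sits on C4 and another on C11, the two carbons of a drawn double bond, and C11 is bonded to the bridgehead C6, which carries a pyridyl group joined through the ring carbon next to the ring nitrogen. As drawn, from left to right, this step is a retro-Diels-Alder loss of an alkene from a bicyclooctadiene to an arene.

The reactant is a bicyclic molecule with two bridgeheads, C6 and C9. C9 carries one hydrogen and no other group. Three bridges join the bridgeheads. One runs through C11 and C4, the double bond with the two cyano groups, with C4 bonded to C9. Another runs through C10 and C3, a double bond with one hydrogen on each carbon, with C10 bonded to C6 and C3 bonded to C9. The third runs through C8 and C1, two methylene groups, with C8 bonded to C6 and C1 bonded to C9.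

The single bonds C6-C8 and C9-C1 break. The two methylene carbons leave as ethene, `[CH2:1]=[CH2:8]`, in which C1-C8 rises to a double bond. The step joins no pair of atoms that were apart in the reactant.

The carbons C4, C11, C6, C10, C3 and C9 stay in one ring, and in `N#C[c:4]1[cH:9][cH:3][cH:10][c:6](-c2ccccn2)[c:11]1C#N` that ring is a benzene ring. C6-C11, C6-C10, C4-C9 and C9-C3, single as drawn in the reactant, gain double-bond character, and C11-C4 and C3-C10, double as drawn, become bonds of the benzene ring as well. This product is a benzene with three neighbouring groups: the cyano groups on C4 and C11 and the pyridyl group on C6.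

Gas phase, electronic energies, barriers from the reactant at its lowest located minimum; the geometries come from B3LYP-D3(BJ)/def2-SVP. -1.1 kcal/mol: by so much this step's barrier moves from B3LYP/def2-SVP, 28.7 kcal/mol, to B3LYP-D3(BJ)/def2-SVP, 27.6 kcal/mol. Of its class 112 steps are computed alike: for them that move has a median of -1.1 kcal/mol, and eight of ten lie between -1.5 kcal/mol and -0.8 kcal/mol: this step lies inside that span. In eight of ten or more of these steps the class's median, added to the barrier at B3LYP/def2-SVP, gave the barrier at B3LYP-D3(BJ)/def2-SVP to within 0.4 kcal/mol: on a next step of the class computed alike allow for that much. On this step itself 28.7 kcal/mol with the median added gives 27.6 kcal/mol, 0.0 kcal/mol from the 27.6 kcal/mol at B3LYP-D3(BJ)/def2-SVP: within that allowance; without the median added the miss is 1.1 kcal/mol; this step is itself among the 112 steps counted.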